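A: Start from the drawing, `O=C[CH2:7][C:4]#[C:3][CH2:8]O`. C7 is a methylene carbon with the aldehyde group on one side and the alkyne carbon C4 on the other. C8 is also a methylene carbon; it carries the hydroxyl group and is bonded to the other alkyne carbon, C3.

B: And the products are `[H][H]` and `O=C[CH:7]=[C:4]=[C:3]=[CH:8]O`. What has to happen to get there?

A: Each methylene gives up one hydrogen. C8-H8 breaks, C7-H7 breaks, and H8-H7 forms. In the carbon chain, C8-C3 rises to a double bond, C4-C7 rises to a double bond, and the triple bond C3-C4 drops to a double bond. The chain ends as three double bonds in a row, with the aldehyde and hydroxyl groups still at its two ends.

B: The atoms involved are H8, C8, C3, C4, C7 and H7. Do they close a ring at the saddle point?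

A: Yes, the reacting atoms form a ring of six atoms at the transition state.

B: Then my questions. How high is the barrier? Where on the path does the transition state lie? And do the two bonds from carbon to hydrogen change one by one or as a pair?

A: Two conventions are needed for that. For energies, unless something else is named, an energy here is an electronic energy at B3LYP-D3(BJ)/def2-SVP in the gas phase, and a barrier is counted from the minimum at the reactant end of the path. For the bonds, bond orders are Wiberg bond orders in the IAO basis.

B: Take the pairing question now.

A: The calculation finds that along the path C7-H7 and C8-H8 change together.

B: Now the top of the path. What do the two departing hydrogens and their carbons look like there?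

A: Look at the gap between H8 and H7 and at both bonds to carbon: 38% into the stretch of the path in which the bonds change, the electronic energy at B3LYP-D3(BJ)/def2-SVP in the gas phase stands at 70.0 kcal/mol above the minimum at the reactant end of the path; H8-H7 is 1.01 Å long (bond order 0.47), C8-H8 is 1.51 Å long (0.43), C7-H7 is 1.55 Å long (0.39).

B: That point is the saddle point itself?

A: It is; the transition state lies at 38% of the stretch of the path in which the bonds change.

B: So state the barrier as such, and give me the second method beside it.

A: On the path's own surface the step has a 70.0 kcal/mol barrier in electronic energy above the minimum at the reactant end of the path at B3LYP-D3(BJ)/def2-SVP in the gas phase. A single-point energy on the same geometries yields a 79.3 kcal/mol barrier in electronic energy above the minimum at the reactant end of the path at ωB97M-V/def2-TZVP//B3LYP-D3(BJ)/def2-SVP in the gas phase.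

B: Go on to the product end. There I want to see whether the hydrogen molecule is still in touch with C8 and C7, and where the energy stands.

A: Close to the end of the stretch the three distances and the energy are these: 97% into the stretch of the path in which the bonds change, the electronic energy at B3LYP-D3(BJ)/def2-SVP in the gas phase stands at 51.8 kcal/mol above the minimum at the reactant end of the path; H8-H7 is 0.78 Å long (bond order 0.93), C8-H8 is 2.09 Å long (0.05), C7-H7 is 2.09 Å long (0.04).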